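Our board holds one step, `C[SiH:7](C)[C@H:5]1[CH:4]=[CH:9][CH:8]=[C:2]1C=O>>C[SiH:7](C)[C@@:2]1(C=O)[CH:5]=[CH:4][CH:9]=[CH:8]1`. The forecaster thought of silicon at once: its large, diffuse valence shell should let Si7 bridge two carbons at the same moment.

Let us read the drawing together before going on with that thought. The ring has five carbons, C5, C4, C9, C8 and C2, and C5 and C2 are neighbours in it. On the left, Si7 sits on C5, which also keeps a hydrogen, and the double bonds of the ring are C4-C9 and C2-C8. C2 carries the formyl group on both sides of the arrow. On the right, Si7 sits on C2, which now has four bonds to ring carbons, silicon and the formyl carbon. Silicon keeps its two methyl groups and its hydrogen throughout. Si7-C5 breaks and Si7-C2 forms. C5-C4 rises to a double bond, and C8-C9 rises to a double bond. C2-C8 drops to a single bond, and C9-C4 drops to a single bond.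

The step drawn here, read from left to right, is a [1,5]-sigmatropic shift of a silyl group around a cyclopentadiene ring.

The forecaster pictured a three-centre transition state with Si7 roughly equidistant from C5 and C2. The forecaster reasoned that the formyl group would lose its conjugation with the diene as C2 became a quaternary centre. It concluded that the step would run uphill and that the transition state would be displaced toward the product, which made it a late one. The forecaster expected the forming Si7-C2 to be a little shorter than the breaking Si7-C5. The forecaster argued that the lost conjugation and the quaternary terminus would raise the barrier. The forecaster expected the carbonyl to accept developing negative character at the terminus, and it thought this would temper that cost.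

We turn now to the calculation and start from the saddle point, which carries a single imaginary frequency of 286i cm-1. We read the new bond from the right-hand end, with Si7-C2 at 1.98 Å at the product end of the path, and the saddle point has Si7-C2 at 2.22 Å at the transition state. The forecast of 2.30 Å for Si7-C2 came out 0.08 Å too long, which counts as a hit. The old bond we read from the left-hand end, with Si7-C5 at 1.95 Å at the reactant end of the path, and the saddle point has Si7-C5 at 2.23 Å at the transition state. The forecast of 2.36 Å for Si7-C5 came out 0.13 Å too long, which counts as a hit.

Now the electrons. Charges are IAO charges and bond orders are Wiberg bond orders in the IAO basis, at B3LYP-D3(BJ)/def2-SVP. The saddle point shows Si7-C2 with a bond order of 0.36 at the transition state and Si7-C5 with a bond order of 0.35. How far has each bond come by this point? Si7-C2 has made 51% of its change in bond order, and Si7-C5 has made 56% of its change in bond order. The two forming and breaking bonds have made 54% of their change in bond order on average. The blind forecast that the transition state would be late does not hold: this is a central transition state.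

Put the two bonds side by side on the board and at the transition state, Si7-C5 and Si7-C2 are about equally far along. The saddle point also carries a synchronicity of 0.96 at the transition state. The path runs in one stage. Looking at the motion itself, Si7-C2 makes up 46% of the stretching of the two forming and breaking bonds in the imaginary mode, and Si7-C5 makes up 54% of the stretching of the two forming and breaking bonds in the imaginary mode.

What about the ring? Here the saddle point has C5-C4 with a bond order of 1.41 at the transition state and C8-C9 with a bond order of 1.50. Next to them on the board we write C2-C8 with a bond order of 1.27 and C9-C4 with a bond order of 1.39.

That leaves the energy, and we want to know how high the climb is. The level is ωB97M-V/def2-TZVP//B3LYP-D3(BJ)/def2-SVP in the gas phase and the energies are given in free energy (low modes after Grimme, 1 atm), unless something else is named; a barrier is counted from the reactant at its lowest located minimum. Between the two ends of the arrow the calculation has a reaction energy in free energy (low modes after Grimme, 1 atm) between the separate, relaxed molecules of the two sides at ωB97M-V/def2-TZVP//B3LYP-D3(BJ)/def2-SVP in the gas phase that comes to 4.3 kcal/mol. Does a surrounding medium touch the climb? Going from the gas phase to the SMD (solvation model based on density) continuum model of acetonitrile at B3LYP-D3(BJ)/def2-SVP, in electronic energy, moves the barrier, counted from the reactant at its lowest located minimum, by 0.1 kcal/mol, which counts as about the same. Back now to the climb itself, functional by functional. On the geometries optimised at B3LYP-D3(BJ)/def2-SVP, the saddle point's and those of the minima on both sides, the barrier in free energy (low modes after Grimme, 1 atm) above the reactant at its lowest located minimum in the gas phase comes to 16.8 kcal/mol at B3LYP-D3(BJ)/def2-SVP, 18.4 kcal/mol at B3LYP/6-31G(d), 13.7 kcal/mol at M06-2X/6-311+G(d,p), 13.8 kcal/mol at M06-2X/6-31G(d) and 14.3 kcal/mol at ωB97M-V/def2-TZVP. The blind forecast of 19.0 kcal/mol for the barrier in free energy (low modes after Grimme, 1 atm) above the reactant at its lowest located minimum at ωB97M-V/def2-TZVP//B3LYP-D3(BJ)/def2-SVP in the gas phase came out 4.7 kcal/mol too high.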